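In `CNC(=O)[C:9](/[CH:2]=[CH:7]\[CH:1]=[CH2:5])=[O:6]>>CNC(=O)[C:9]1=[CH:2][CH:7]=[CH:1][CH2:5][O:6]1` one bond has to be made, C5-O6, and no bond has to be broken. The step drawn here, read from left to right, is a 6 pi electrocyclic ring closure. The reactant is an open-chain ketone: O6 is doubly bonded to C9, and from C9 a chain of carbons runs through C2, C7 and C1 to C5. The double bond C7-C2 is drawn cis, with C9 and C1 on the same side of it. C5 is a methylene end bearing two hydrogens, and C1, C7 and C2 bear one hydrogen each. C9 bears no hydrogen; its remaining substituent is a methylamide group, attached through the amide carbonyl carbon. The new bond C5-O6 joins the two ends of this chain and closes a six-membered ring of O6, C9, C2, C7, C1 and C5, with oxygen as its one heteroatom. C9-O6, C7-C2 and C5-C1 each drop to a single bond. C2-C9 and C1-C7 each rise to a double bond. The product is a cyclic enol ether, with O6 in the ring between the methylene carbon C5 and C9. Nothing was optimised in a solvent model: the gas-phase geometries are kept, and the energy in such a model is computed on them as they are; a barrier is counted from the reactant at its lowest located minimum; every barrier here is an electronic energy at B3LYP-D3(BJ)/def2-SVP. This step's barrier is 21.3 kcal/mol in a conductor-like polarizable continuum model of acetonitrile and 20.7 kcal/mol in the SMD (solvation model based on density) continuum model of acetonitrile; the shift with the change of model is -0.6 kcal/mol. Looking at all 134 counted steps of this class, the median shift of the barrier is -0.7 kcal/mol; eight of ten lie between -0.9 kcal/mol and -0.5 kcal/mol; this step, itself counted, lies within that span. Where a further step of this class comes in, the class's rule gives that step's barrier in the SMD model of acetonitrile as the one in the conductor-like model of acetonitrile less 0.7 kcal/mol; the margin on that is 0.2 kcal/mol, the span's greatest distance from the median; the margin is on the shift alone, not on how true either model is. This step's barrier by the rule is 21.3 kcal/mol less 0.7 kcal/mol, which is 20.6 kcal/mol; the calculation in the SMD model of acetonitrile gives 20.7 kcal/mol; the gap, 0.1 kcal/mol, lies inside the margin; the barrier in the conductor-like model of acetonitrile, left as it is, lies 0.6 kcal/mol from the value computed in the SMD model of acetonitrile.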